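A: On seeing the structures, the forecaster thought of opposite formal charges sitting close together. The reactant is `[H]/[O+]=[C:2](/CN(O)CC)[NH:5][O-:9]`, and O9 with its negative charge hangs on N5, which is bonded to C2.

B: And C2 is drawn with a double bond to a protonated oxygen. What has to happen?

A: The new bond C2-O9 forms, and with N5 that gives a ring of three atoms in `CCN(O)CC1(O)NO1`. The drawn product carries no formal charges.

B: How did the forecaster argue from there to a barrier?

A: The forecaster reasoned that closing the ring would cancel the two charges. It reasoned that this gain should outweigh the cost of making so tight a ring. The climb was expected to be only the price of bending the groups on N5 and beginning to pyramidalize C2.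

B: And the look of the saddle point?

A: The forecaster argued that O9 would need only to move from a nonbonded contact to a bond. The transition state should therefore come early, with the carbon-oxygen distance still long and the protonated carbonyl group expected to be mostly untouched.

B: Then to the geometry. Where does the calculation put O9 at the saddle point?

A: The calculation gives C2-O9 at 2.02 Å at the transition state, and the closed ring has C2-O9 at 1.38 Å at the product end of the path. The mode that carries the closure shows a single imaginary frequency of 533i cm-1.

B: Lengths are one yardstick. What of the bonding itself?

A: One convention beforehand: by bond order is meant the Wiberg bond order in the IAO basis, by charge the IAO charge, at B3LYP-D3(BJ)/def2-SVP. The calculation then gives a C2-O9 bond order of 0.34 at the transition state, and beside it a C2-N5 bond order of 1.31. As a share of the way, C2-O9 has made 3% of its change in bond order.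

B: Do the charges on the two reacting atoms tell anything?

A: The calculation finds O9 with a charge of -0.54 e at the reactant end of the path and C2 with a charge of 0.27 e. The saddle point has O9 with a charge of -0.58 e at the transition state and C2 with a charge of 0.47 e.

B: Is there any halt along the way?

A: On the profile, the path has a single stage.

B: Now the energies. What is the convention?

A: For these, what follows is electronic energy at M06-2X/def2-TZVP on geometries from B3LYP-D3(BJ)/def2-SVP in the gas phase wherever nothing else is named, with each barrier counted from the minimum at the reactant end of the path. The calculation gives a barrier of 35.7 kcal/mol in electronic energy above the minimum at the reactant end of the path at M06-2X/def2-TZVP//B3LYP-D3(BJ)/def2-SVP in the gas phase.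

B: And across the whole step?

A: The calculation gives a reaction energy of -5.4 kcal/mol in electronic energy between the minima at the two ends of the path at M06-2X/def2-TZVP//B3LYP-D3(BJ)/def2-SVP in the gas phase.

B: Then the verdicts, item by item. The distance?

A: On the length of the forming bond: the blind forecast of 1.95 Å for C2-O9 at the transition state came out 0.07 Å too short, which counts as a hit.

B: The position of the saddle point?

A: On that, the blind forecast that the transition state would be early holds: the transition state is early.

B: And the height?

A: On the barrier: the blind forecast of 5.0 kcal/mol for the barrier in electronic energy above the minimum at the reactant end of the path at M06-2X/def2-TZVP//B3LYP-D3(BJ)/def2-SVP in the gas phase came out 30.7 kcal/mol too low.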